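The reactant `C[C@H](N[CH:5]=[O:9])[CH2:6][OH:3]` carries two oxygen functions on one short chain. C5 is the carbon of a formyl group: it is bonded to the nitrogen, to one hydrogen and, by a double bond, to O9. C6 is a methylene carbon that bears the hydroxyl oxygen O3 and the hydrogen H6; O3 in turn holds H3. Between the nitrogen and C6 stands the stereocentre with its methyl group, which takes no part in the bond changes. In the product `C[C@H](N[CH2:5][OH:9])[CH:6]=[O:3]` the roles of the two carbons are exchanged. C5 is now a saturated carbon with a hydroxyl group, and C6 is the carbon of an aldehyde.

Two hydrogens must therefore move across. C6-H6 breaks and C5-H6 forms, which carries H6 from carbon to carbon. O3-H3 breaks and O9-H3 forms, which carries H3 from oxygen to oxygen. C6-O3 rises to a double bond, and C5-O9 drops to a single bond. The reacting atoms C5, H6, C6, O3, H3 and O9 close a ring of six atoms at the transition state.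

Several things are open. Does the path pass through one stage or through several? Where on it does the transition state lie? How far has each of the four bonds to hydrogen come at that point? How high is the barrier?

Two conventions are needed for the walk along the path: the bond orders are of Wiberg's kind, in the IAO basis, and energies are given in electronic energy at B3LYP-D3(BJ)/def2-SVP in the gas phase, unless something else is named, and a barrier is counted from the minimum at the reactant end of the path. On the course as a whole, the calculation gives that the path runs in one stage.

The place to look near the reactant end is the pair of gaps that the two hydrogens have to cross, from H6 to C5 and from H3 to O9. The calculation gives that at 5% of the stretch of the path in which the bonds change the electronic energy at B3LYP-D3(BJ)/def2-SVP in the gas phase is 29.4 kcal/mol above the minimum at the reactant end of the path, with C5-H6 at 1.93 Å (bond order 0.04), O9-H3 at 1.51 Å (0.15), C6-H6 at 1.11 Å (0.89), O3-H3 at 0.99 Å (0.71).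

Next comes the top of the profile. By the calculation, the transition state comes at 48% of the stretch of the path in which the bonds change, and judged by how far the bond changes have come, the transition state is central. Its height comes out as a barrier of 59.4 kcal/mol in electronic energy above the minimum at the reactant end of the path at B3LYP-D3(BJ)/def2-SVP in the gas phase. The single-point calculation on the same geometry gives a barrier of 61.5 kcal/mol in electronic energy above the minimum at the reactant end of the path at ωB97M-V/def2-TZVP//B3LYP-D3(BJ)/def2-SVP in the gas phase.

How do the two transfers compare at the saddle point? Within the transfer between the oxygens, the calculation gives that O3-H3 and O9-H3 are about equally far along at the transition state. Within the transfer between the carbons, at the transition state, C6-H6 and C5-H6 are about equally far along. Across the two transfers, at the transition state, C5-H6 is less advanced than O9-H3, and at the transition state, O3-H3 is further along than C6-H6.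

What remains is to see where H6 stands between its two carbons just beyond the top, and where H3 stands between its two oxygens. The calculation gives that at 51% of the stretch of the path in which the bonds change the electronic energy at B3LYP-D3(BJ)/def2-SVP in the gas phase is 59.2 kcal/mol above the minimum at the reactant end of the path, with C5-H6 at 1.41 Å (bond order 0.47), O9-H3 at 1.07 Å (0.59), C6-H6 at 1.42 Å (0.43), O3-H3 at 1.39 Å (0.27).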